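What exactly happens to `CC(=O)O[C@@H:2](C)[C:3](=O)[CH:5]=[N+:6]=[N-:8]` when it loses nitrogen, and in what order do the bonds change?

That is a good thing to ask, so let us take the drawing first and see how much it tells us. The molecule is a diazo ketone, and C3 is its ketone carbon. On one side, C3 carries C2, which bears a methyl group, a hydrogen and the oxygen of an acetate ester. On the other side, C3 carries C5, which bears one hydrogen and the diazo group. In that group N6 is bonded to C5 and N8 stands at the end, with a positive formal charge on N6 and a negative one on N8.

Now write the whole change out: `CC(=O)O[C@@H:2](C)[C:3](=O)[CH:5]=[N+:6]=[N-:8]>>CC(=O)O[C@@H:2](C)[CH:5]=[C:3]=O.[N:6]#[N:8]`. Compare the two sides atom by atom. In the ketene `CC(=O)O[C@@H:2](C)[CH:5]=[C:3]=O`, C2 is bonded to C5, and C3 keeps only C5 and its oxygen. The carbon bearing the acetate has therefore moved across to the neighbouring carbon: C2-C5 forms and C2-C3 breaks. C5-N6 breaks as well, and the nitrogen leaves as `[N:6]#[N:8]`, where N6-N8 is a triple bond. C3-C5 rises to a double bond. So one bond forms and two break in this single step.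

The drawing leaves two matters open. Where along the path does the transition state lie? And do the three bonds change together or one after the other?

For these we turn to the calculation. What follows is electronic energy at B3LYP-D3(BJ)/def2-SVP in the gas phase wherever nothing else is named, with each barrier counted from the minimum at the reactant end of the path. The bond orders are of Wiberg's kind, in the IAO basis.

Take C2, C3, C5 and N6 at the opening of the stretch in which the bonds change. 1% into the stretch of the path in which the bonds change, the electronic energy at B3LYP-D3(BJ)/def2-SVP in the gas phase stands at 17.6 kcal/mol above the minimum at the reactant end of the path; C2-C5 is 2.62 Å long (bond order 0.01), C2-C3 is 1.56 Å long (0.91), C5-N6 is 1.49 Å long (1.14).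

Next we look at the top of the path. How high is it? The climb to the saddle point comes out as a barrier of 49.1 kcal/mol in electronic energy above the minimum at the reactant end of the path at B3LYP-D3(BJ)/def2-SVP in the gas phase. Alongside comes a barrier of 40.0 kcal/mol in electronic energy above the minimum at the reactant end of the path at ωB97M-V/def2-TZVP//B3LYP-D3(BJ)/def2-SVP in the gas phase. As for its place, the transition state lies at 39% of the stretch of the path in which the bonds change. Judged by how far the bond changes have come, the transition state is central.

Now for your question about the order of the changes. The path runs in one stage. Within that path, compare the bond to nitrogen with each of the two carbon bonds. Along the path C5-N6 changes before C2-C5, and along the path C2-C3 lags behind C5-N6. Each bond also has its own mark on the stretch: C5-N6 reaches half of its change at 15% of the stretch of the path in which the bonds change; C2-C3 reaches half of its change at 51% of that stretch; and C2-C5 reaches half of its change at 62% of that stretch.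

One more place is worth a look, on the product side of the saddle point. Where does C2 stand there between C3 and C5, and what remains between C5 and N6? 73% into the stretch of the path in which the bonds change, the electronic energy at B3LYP-D3(BJ)/def2-SVP in the gas phase stands at 25.3 kcal/mol above the minimum at the reactant end of the path; C2-C5 is 1.87 Å long (bond order 0.66), C2-C3 is 2.02 Å long (0.18), C5-N6 is 2.73 Å long (0.01).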